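Which bonds change between the two sides of `C1C[C:4](=[O+:3][O-:8])C1>>C1C[C:4]2(C1)[O:8][O:3]2`, and what does each side hold? As drawn, from left to right, this step is a closure of a carbonyl oxide to a dioxirane. On the left, C4 is a ring carbon of a cyclobutane and bears no hydrogen. A chain of two oxygens starts at this carbon: C4 is double-bonded to O3, which carries a formal positive charge, and O3 is singly bonded to the terminal O8, which carries a formal negative charge. The reactant is one overall neutral molecule with these two separated formal charges. In the step, C4-O8 forms, joining the end of the chain to the carbon. C4-O3 drops to a single bond. Both formal charges are gone on the right, and C4 has four single bonds. The product is one neutral molecule with a three-membered ring of one carbon and two oxygens, and this ring shares its carbon with the four-membered ring as a spiro centre.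

Geometries, harmonic frequencies and energies are all computed at B3LYP-D3(BJ)/def2-SVP in the gas phase; a reaction energy here is the product side's energy less the reactant side's, taken between the reactant and the product, each at its lowest located minimum; throughout this class one molecule becomes another. The electronic reaction energy of this step, -21.7 kcal/mol, becomes -21.1 kcal/mol with zero-point energy: the correction amounts to +0.6 kcal/mol. Every vibration keeps some energy even at absolute zero, its zero-point energy, and the correction is the change of that energy; as many molecules leave as entered, and what changes is how stiff the vibrations are. Whatever the class, over 17,607 computed steps in which one molecule becomes another, the largest with 26 non-hydrogen atoms, the median of the corrections is 0.0 kcal/mol and four in five fall between -0.9 kcal/mol and +1.9 kcal/mol; so the rule by the count of molecules reads, for a step of no known class: its electronic reaction energy unchanged, with 1.9 kcal/mol as the margin. Counting this class alone, 32 steps give a median correction of +0.6 kcal/mol, four in five between +0.3 kcal/mol and +0.8 kcal/mol; the step told here stands inside that range. The reaction energy with zero-point energy of a further step of this class is estimated as its electronic reaction energy plus 0.6 kcal/mol, the margin being 0.3 kcal/mol, and at least four in five of the counted corrections lie that near the median; neither margin says how accurate a reaction energy is at this level: each measures the spread of the correction. Worked on this step, the rule by the count of molecules keeps -21.7 kcal/mol; the calculation has -21.1 kcal/mol; the two lie 0.6 kcal/mol apart, inside the count's margin of 1.9 kcal/mol. With the class's median, -21.7 kcal/mol plus 0.6 kcal/mol, the estimate for this step, -21.1 kcal/mol, meets the computed value to the tenth; the nearer estimate is the class's.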